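Start with what is drawn. One partner is `CC(C)[N+:5](=[CH2:7])[CH-:9]C`: a positively charged nitrogen N5 carrying an isopropyl group, a double bond to the methylene carbon C7, and a single bond to the carbanion carbon C9, which bears a methyl group. The other partner is `O[CH2:6]O`: a carbon C6 with two hydroxyl groups and two hydrogens, of which H6 is the one that moves. The product is `CC(C)[N:5]([CH3:7])[CH:9](C)[CH:6](O)O`, a neutral amine in which C7 has become an N-methyl group and C9 is tied to the carbon bearing the two hydroxyl groups.

Reading across the arrow gives the list of changes. C6-H6 breaks. C7-H6 forms, which turns the methylene end into a methyl group. C6-C9 forms, which joins the two partners. C7-N5 drops to a single bond, and both formal charges vanish. The reacting atoms H6, C7, N5, C9 and C6 make up a ring of five atoms at the transition state.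

That leaves open questions. Where on the path does the transition state lie? How high is it? Do the hydrogen shift and the carbon-carbon link happen in one go or in separate stages? Which of the two new bonds has come further at the top?

Some conventions come ahead of the numbers: the level is B3LYP-D3(BJ)/def2-SVP in the gas phase and the energies are given in electronic energy, unless something else is named; a barrier is counted from the complex of the two partners. Also, the charges are IAO charges and the bond orders are of Wiberg's kind, in the IAO basis.

Now walk the path from the reactant end. The thing to watch on the way up is H6, held between C6 and C7, and the gap between C6 and C9. In the calculation, at 24% of the stretch of the path in which the bonds change the electronic energy at B3LYP-D3(BJ)/def2-SVP in the gas phase is 31.0 kcal/mol above the complex of the two partners, with C6-C9 at 2.62 Å (bond order 0.18), C7-H6 at 1.46 Å (0.37), C6-H6 at 1.36 Å (0.57).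

The top is the next thing to locate, and the transition state comes at 28% of the stretch of the path in which the bonds change. As for its character, judged by how far the bond changes have come, the transition state is central. The path's own height comes out as a barrier of 33.1 kcal/mol in electronic energy above the complex of the two partners at B3LYP-D3(BJ)/def2-SVP in the gas phase. An energy at a second level on the same geometry yields a barrier of 33.5 kcal/mol in electronic energy above the complex of the two partners at ωB97M-V/def2-TZVP//B3LYP-D3(BJ)/def2-SVP in the gas phase.

Which of the two new bonds has come further there? The computed bond orders say that at the transition state, C6-C9 is less advanced than C7-H6. On the question of stages, along the path the bonds change in one stage.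

Past the top, look again at where H6 sits and at the distance that still separates C6 from C9. On the product side, at 77% of the stretch of the path in which the bonds change the electronic energy at B3LYP-D3(BJ)/def2-SVP in the gas phase is 5.0 kcal/mol above the complex of the two partners, with C6-C9 at 2.17 Å (bond order 0.69), C7-H6 at 1.10 Å (0.93), C6-H6 at 2.15 Å (0.02).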